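The trifluoromethyl member: `O=c1o[cH:9][c:8](C(F)(F)F)[cH:4][cH:6]1.c1coc([C:3]#[CH:1])c1>>O=C1O[C@H:9]2[C:8](C(F)(F)F)=[CH:4][C@@H:6]1[CH:1]=[C:3]2c1ccco1`. The methyl member: `C[c:8]1[cH:4][cH:6]c(=O)o[cH:9]1.c1coc([C:3]#[CH:1])c1>>C[C:8]1=[CH:4][C@@H:6]2C(=O)O[C@H:9]1[C:3](c1ccco1)=[CH:1]2`. The two reactions shown share their class: either one, taken from left to right as drawn, is a Diels-Alder reaction of a 2-pyrone with an alkyne.

Both members have the same alkyne on the left-hand side, a furan ring attached to carbon C3, which carries the triple bond to the terminal carbon C1. Beside it stands a pyrone, a six-membered ring of one oxygen and five carbons, with a carbonyl group on a carbon next to the ring oxygen. Going round from the carbonyl carbon, the other ring carbons are C6, C4, C8 and C9, and C9 is bonded to the ring oxygen. The drawing places double bonds at C6-C4 and C8-C9. The right-hand side of each member is a single bridged bicyclic lactone. It has two new bonds, C6-C1 and C9-C3, each joining a pyrone carbon to an alkyne carbon. C6-C4 and C8-C9 drop to single bonds, C4-C8 rises to a double bond, and C1-C3 drops from a triple to a double bond. No two atoms bonded on the left-hand side are separated on the right-hand side. The one changed group is the substituent on C8: trifluoromethyl in the trifluoromethyl member, methyl in the methyl member. On the left-hand side, it sits on an atom whose bonds C4-C8 and C8-C9 both change, next to C9, with C4 between C8 and C6. On the right-hand side, it sits on the same atom, now a carbon of the C4-C8 double bond, next to C9 and its new bond C9-C3.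

Either member's reaction energy is a difference between the separate, relaxed molecules of the two sides: right-hand side less left-hand side; gas phase and electronic energy are common to the four reaction energies; lower means further towards the negative; at 1.0 kcal/mol or less apart, two reaction energies are too close to call; reactants and products keep the structures optimised at B3LYP-D3(BJ)/def2-SVP, at whichever level their energy is computed. At B3LYP-D3(BJ)/def2-SVP, -41.1 kcal/mol is computed as the reaction energy of the trifluoromethyl member, -41.7 kcal/mol as that of the methyl member; the two differ by 0.6 kcal/mol: too close to call. At B3LYP-D3(BJ)/def2-TZVP the trifluoromethyl member shows a reaction energy of -34.0 kcal/mol, the methyl member one of -35.2 kcal/mol; the two differ by 1.2 kcal/mol, with the methyl member the lower. On paper, the methyl member's reaction forwards and the trifluoromethyl member's backwards add up to an exchange, whose energy is the methyl member's reaction energy less the trifluoromethyl member's. Between B3LYP-D3(BJ)/def2-SVP and B3LYP-D3(BJ)/def2-TZVP the shifts in reaction energy are +7.1 kcal/mol for the trifluoromethyl member, +6.5 kcal/mol for the methyl member; with its sign, the difference is -0.6 kcal/mol before and -1.2 kcal/mol after the change, 0.6 kcal/mol apart. From 315 reactions of this class 533 pairs were formed and counted: the median shift of a reaction energy is 7.0 kcal/mol in size, the median change of a difference 0.5 kcal/mol; eight in ten differences change by 1.0 kcal/mol or less; a lower member can be named at B3LYP-D3(BJ)/def2-SVP in 414 pairs: at B3LYP-D3(BJ)/def2-TZVP the same member is lower in 377, the other in none, and the call is too close in 37; this pair is one of the pairs counted for the class. Looking ahead to the next pair of this class, the difference at B3LYP-D3(BJ)/def2-TZVP can be put equal to the one at B3LYP-D3(BJ)/def2-SVP, a rule that is off by 1.0 kcal/mol or less eight times out of ten; of the 414 ranked pairs the ranking survives in 377; one reaction energy alone shifts by 7.0 kcal/mol in the median, at least double the 0.5 kcal/mol of a difference; whether either level is right in itself, these counts do not say. This pair's own difference changes by 0.6 kcal/mol between the two settings, within the rule's 1.0 kcal/mol; no ranking can be given at B3LYP-D3(BJ)/def2-SVP; at B3LYP-D3(BJ)/def2-TZVP the methyl member is the lower.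

How often such an estimate holds was counted on some computed cases of the class; for further cases it may hold less often.

B3LYP-D3(BJ)/def2-TZVP puts the reaction energies too high: on the same geometries ωB97M-V/def2-TZVP gives -42.4 kcal/mol for the trifluoromethyl member and -43.9 kcal/mol for the methyl member.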